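`C/[C:4](O)=[CH:1]\[CH:7](C)[C:2](N)=O`

In the reactant, C4 of the carbon-carbon double bond carries a methyl group and a hydroxyl group, C1 at its other end carries one hydrogen, and next to C1 stands C7, which bears a methyl group, a hydrogen and C2, the carbon of a primary amide: `C/[C:4](O)=[CH:1]\[CH:7](C)[C:2](N)=O>>C[C:4]1(O)[CH:1]([C:2](N)=O)[CH:7]1C`. Two carbon-carbon bonds form, a carbon-carbon bond breaks and a carbon-carbon double bond becomes a single bond: this step and the other members of its class, steps that start from one molecule, taken from a public data set and computed anew, share this pattern of bonds. The sorting looks at the changing bonds and at which of them share an atom, at nothing beyond in the molecule; the members hold up to 10 non-hydrogen atoms. The reactant is an open chain with the amide at one end, and it holds no ring. C4 and C7 are both bonded to C1 and have no bond to each other. C2 is linked to C1 through C7 alone. Four bonds change among these four carbons. C7-C4 forms. C7-C2 breaks. C2-C1 forms. C4-C1 drops to a single bond. At the saddle point the reacting atoms form a ring of four atoms. The product is a cyclopropane with C1, C4 and C7 as its ring: C4 bears the hydroxyl and methyl groups, C1 bears the amide group and a hydrogen, and C7 bears a methyl group and a hydrogen. B3LYP-D3(BJ)/def2-SVP, gas phase, for energies, geometries and harmonic frequencies alike; in this class one molecule passes through the saddle point, and both barriers count from the minimum at the reactant end of the path. The energy that vibrations keep at absolute zero, the zero-point energy, differs between starting point and saddle point: that difference is added to the electronic barrier. This step has an electronic barrier of 85.6 kcal/mol; with zero-point energy it stands at 83.4 kcal/mol: a correction of -2.2 kcal/mol. Among 257 steps of this class the correction runs from -3.1 kcal/mol to -1.3 kcal/mol in four cases of five, with -2.0 kcal/mol as its median; the step told here lies inside that range. To estimate a further step of this class, take 2.0 kcal/mol off its electronic barrier and expect to be within 1.1 kcal/mol, as for at least four in five counted steps. Here: 85.6 kcal/mol less 2.0 kcal/mol leaves 83.6 kcal/mol, against 83.4 kcal/mol computed: 0.2 kcal/mol apart, inside the margin.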